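`BrC=[C:6]=[O:9].CO[C:3](C)=[C:2]=O`

Bonds to make: C3-C6 and C2-O9, in `BrC=[C:6]=[O:9].CO[C:3](C)=[C:2]=O>>CO[C@:3]1(C)/[C:6](=C\Br)[O:9][C:2]1=O`. Bonds that lose order: C3-C2 drops to a single bond, and C6-O9 drops to a single bond. Nothing breaks outright, and all four changes involve the same atoms: C3, C2, C6 and O9.

Start with the partners, two ketenes. In the bromo partner, the carbon bearing bromine is double-bonded to C6, and C6 is double-bonded to O9. In the other partner, C3 carries a methoxy group and a methyl group and is double-bonded to C2, and C2 is double-bonded to an oxygen that has no label.

Now walk around the product: from C3 to C6, then to O9, then to C2, and back to C3. Note the pairing: one new link is carbon-carbon, C3-C6, and the other is carbon-oxygen, C2-O9. The product is a four-membered lactone, with three ring carbons and one ring oxygen.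

What does each atom end up with? C3 has four different groups: methoxy, methyl, C2 and C6, and the product is drawn with a defined configuration there. C2 keeps its double bond to the unlabelled oxygen and becomes the carbonyl carbon of the ring ester, bonded to C3 and O9. C6 keeps its double bond to the bromine-bearing carbon, which stands outside the ring. O9 becomes the ring oxygen, bonded to C6 and C2. So the bromo partner gives up its carbon-oxygen double bond and keeps its carbon-carbon double bond, and the other partner does the reverse.

How high is the barrier to this step?

Energies are electronic, at B3LYP-D3(BJ)/def2-SVP; the barrier is counted from the complex of the two partners; each number in a solvent rests on single points at the gas-phase geometries and is set against the gas phase; 0.5 kcal/mol or less counts as about the same.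

For this step the calculation comes to a barrier of 17.1 kcal/mol in the gas phase.

For acetonitrile, the conductor-like model lowers the barrier by 3.3 kcal/mol; SMD lowers it by 4.0 kcal/mol.

For toluene, the conductor-like model lowers the barrier by 1.8 kcal/mol; SMD lowers it by 2.0 kcal/mol.

Of the two solvents in the conductor-like model, acetonitrile gives the lower barrier, by 1.5 kcal/mol.

By charge is meant the IAO charge.

The labelled atoms are C3, the carbon with the methoxy and methyl groups, its neighbour C2, then C6 and O9 of the bromo partner: C3-C6 and C2-O9 form, C3-C2 drops to a single bond, and C6-O9 drops to a single bond.

Signs aside, the labelled atoms bear 0.26 e more charge at the transition state than at the reactant end of the path.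

Take 100 steps computed alike whose labelled atoms bear over 0.10 e more charge, signs aside, at the transition state: acetonitrile in the conductor-like model lowers the barrier in 71 of them, leaves it about the same in 20 and raises it in 9; this step is among the 71 with the lower barrier; in SMD acetonitrile lowers this step's barrier.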